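`O=[N+]([O-])c1ccc(-[n:3]2[n:8][n:6][c:9](C(F)(F)F)[n:4]2)cc1`

A para-nitrophenyl group sits on N3 of a five-membered ring and a trifluoromethyl group sits on C9, and the ring carries no other substituent: `O=[N+]([O-])c1ccc(-[n:3]2[n:8][n:6][c:9](C(F)(F)F)[n:4]2)cc1>>O=[N+]([O-])c1ccc([N-:3][N+:4]#[C:9]C(F)(F)F)cc1.[N:8]#[N:6]`.

The step drawn here, read from left to right, is a loss of dinitrogen from a 2,5-disubstituted tetrazole to a nitrile imine.

The reactant, `O=[N+]([O-])c1ccc(-[n:3]2[n:8][n:6][c:9](C(F)(F)F)[n:4]2)cc1`, is one neutral molecule whose ring holds four nitrogen atoms and one carbon atom. Read round the ring, the atoms stand in the sequence N3, N8, N6, C9, N4, and N4 is bonded back to N3. C9 therefore has N6 and N4 as its ring neighbours, and N3 has N8 and N4. N8 and N6 are adjacent, and neither bears a substituent; N4 bears none either. The nitro group stands para to N3 on the benzene ring, and none of its bonds is among those that change. The same is true of the three carbon-fluorine bonds.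

Two ring bonds break, C9-N6 and N3-N8. These are the two bonds that attach the adjacent pair N8 and N6 to the rest of the ring, so that pair departs as one unit and the ring is open. In that unit, `[N:8]#[N:6]`, N8-N6 is drawn as a triple bond, and the two atoms bear nothing else. The other fragment is `O=[N+]([O-])c1ccc([N-:3][N+:4]#[C:9]C(F)(F)F)cc1`, an open chain of N3, N4 and C9. What is new in it is the triple bond drawn for C9-N4, a formal positive charge on N4 and a formal negative charge on N3, which keeps its nitrophenyl group. The two formal charges cancel, so each product, like the reactant, is neutral overall.

B3LYP-D3(BJ)/def2-SVP for energies, geometries and harmonic frequencies alike, an ideal gas at 298.15 K and 1 atm; in this class one molecule passes through the saddle point, and barriers count from the reactant at its lowest located minimum.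

From electronic to Gibbs free energy a barrier adds three changes: zero-point energy, thermal enthalpy, and entropy times minus the temperature.

A correction of -4.0 kcal/mol leads from 38.1 kcal/mol in electronic energy to 34.1 kcal/mol in free energy.

The entropy term alone comes to -1.1 kcal/mol: a single molecule keeps its translation and nearly all its rotation on the way to the saddle point.

197 reactions counted for the class: a median correction of -4.7 kcal/mol, four in five between -5.0 kcal/mol and -4.1 kcal/mol; here it lies over that range.

A margin of 0.6 kcal/mol around the electronic barrier less 4.7 kcal/mol took in at least four in five of these reactions: keep it for a further reaction.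

38.1 kcal/mol less 4.7 kcal/mol leaves 33.4 kcal/mol; computed: 34.1 kcal/mol; the gap, 0.7 kcal/mol, lies outside the margin.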